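`CC(C)/[CH:2]=[S+:7]/[O-:9].C/[CH:1]=[CH:3]/C>>CC(C)[C@@H:2]1[S:7][O:9][C@@H:3](C)[C@@H:1]1C`

`CC(C)/[CH:2]=[S+:7]/[O-:9].C/[CH:1]=[CH:3]/C(F)(F)F>>CC(C)[C@H:2]1[S:7][O:9][C@H:3](C(F)(F)F)[C@H:1]1C`

The two reactions shown share their class: either one, taken from left to right as drawn, is a 1,3-dipolar cycloaddition of a sulfine (a thiocarbonyl oxide) to an alkene.

What stays the same in both reactions is the sulfine on the left-hand side: an isopropyl group on C2, with C2 doubly bonded to S7, and S7, drawn with a positive formal charge, bonded to O9, drawn with a negative one. The second molecule on that side is an alkene with a double bond between C1 and C3 and a methyl group on C1. The right-hand side of each reaction is one molecule, a five-membered ring that runs C2, S7, O9, C3, C1 and back to C2, drawn with no formal charges. That ring has two bonds that the left-hand side lacks: C2-C1 forms between the sulfine carbon and the alkene, and O9-C3 forms between the sulfine oxygen and the alkene. C2-S7 drops to a single bond, and C1-C3 drops to a single bond. The one group that is changed stands on C3: a methyl group in the methyl member, a trifluoromethyl group in the trifluoromethyl member. C3 is itself an atom whose bonds change, an alkene carbon on the left-hand side and a ring carbon bonded to O9 and C1 on the right-hand side, and the group sits directly on it on both sides.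

Reaction energies are ranked with their signs, the more negative being the lower, and not ranked at 1.0 kcal/mol or less apart; neither the level nor the medium changes: each number is a reaction energy at B3LYP-D3(BJ)/def2-SVP in the gas phase; the same structures, optimised at B3LYP-D3(BJ)/def2-SVP, are used for both kinds of energy, and the harmonic frequencies come from that level; both reaction energies are defined alike: the difference between the separate, relaxed molecules of the two sides, with the left-hand side subtracted; in the free energies the temperature is 298.15 K and each molecule is an ideal gas at 1 atm; both reactions join two molecules into one; the entropy lost with the free motion of two molecules enters only the free energy, with a plus sign.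

In electronic energy the reaction energy of the methyl member is -43.7 kcal/mol and that of the trifluoromethyl member -42.7 kcal/mol: a difference of 1.0 kcal/mol, too close to call.

The methyl member's reaction energy in free energy amounts to -24.7 kcal/mol, the trifluoromethyl member's to -23.4 kcal/mol; the two differ by 1.3 kcal/mol, with the methyl member the lower.

Run the trifluoromethyl member's reaction forwards and the methyl member's backwards, on paper: the energy of that exchange is the trifluoromethyl member's reaction energy less the methyl member's.

Between electronic energy and free energy the shifts in reaction energy are +19.0 kcal/mol for the methyl member, +19.3 kcal/mol for the trifluoromethyl member; the difference between the two changes by 0.3 kcal/mol, from +1.0 kcal/mol to +1.3 kcal/mol.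

For this class the count runs over 480 pairs, which draw on 376 reactions: a pair's difference changes by a median of 0.5 kcal/mol, against 18.6 kcal/mol for a reaction energy alone, both as sizes; in eight pairs out of ten the change is 1.0 kcal/mol or less; ranking is possible in electronic energy for 374 pairs: in free energy the ranking comes out the same in 337, opposite in none, too close to call in 37; this pair is one of the pairs counted for the class.

For a pair of the class that was not counted, the difference in electronic energy is kept as the estimate in free energy, with 1.0 kcal/mol either way covering eight cases out of ten; the ranking is kept in 337 of 374 ranked pairs; for a single reaction energy the median shift is 18.6 kcal/mol: at least twice a difference's 0.5 kcal/mol; agreement between the two settings is counted; the accuracy of the harmonic treatment is a separate matter.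

For this pair the rule is off by 0.3 kcal/mol, a miss within the 1.0 kcal/mol that covers eight pairs in ten; and a ranking is possible in free energy (the methyl member lower) but not in electronic energy.

How often such an estimate holds was counted on some computed cases of the class; for further cases it may hold less often.

The def2-SVP basis is too small for the bonds of oxidised sulfur. On the same geometries the more reliable ωB97M-V/def2-TZVP gives electronic reaction energies of -35.7 kcal/mol for the methyl member and -33.4 kcal/mol for the trifluoromethyl member. By those values the methyl member has the lower reaction energy.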